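`N#Cc1cccc([C@H:1]2[CH:5]=[CH:7][CH2:3]2)c1`

Which bonds have to be made and broken among C1, C3, C5 and C7 in `N#Cc1cccc([C@H:1]2[CH:5]=[CH:7][CH2:3]2)c1>>N#Cc1cccc(/[CH:1]=[CH:5]\[CH:7]=[CH2:3])c1`?

The step drawn here, read from left to right, is an electrocyclic ring opening of a cyclobutene.

One bond breaks: C1-C3. No bond forms between atoms that were unconnected in the reactant. The other three changes concern bonds that are already present: C1-C5 rises to a double bond, C7-C3 rises to a double bond, and C5-C7 drops to a single bond.

What does the reactant look like around these bonds? It holds a four-membered ring made only of carbon atoms. Going round it, the atoms run C1, C5, C7, C3 and back to C1. C5-C7 is the one double bond of this ring, and C1-C5, C7-C3 and C1-C3 are all drawn as single bonds.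

What sits at the reacting atoms? C5 and C7 each carry one hydrogen, and C3 carries two. C1 carries one hydrogen and an aryl group, a benzene ring with a cyano group meta to the point of attachment. C1 is the stereocentre of the reactant, drawn with a defined configuration. The aryl group therefore stands on one end of the breaking bond, and the other end, C3, bears hydrogens alone.

Which parts of the molecule stay as they are? The bonds of the benzene ring and of the cyano group are the same on both sides of the reaction, and C1 keeps its bond to the aryl group.

What is new in the product? The four-membered ring is gone, and an open conjugated diene stands in its place, with its new double bonds at C1-C5 and C7-C3. C3 is now a terminal methylene. C1 is no longer a stereocentre, and across C1-C5 the aryl group and C7 are drawn cis.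

Counted from the reactant at its lowest located minimum; in this class one molecule passes through the saddle point; all at B3LYP-D3(BJ)/def2-SVP, geometries and harmonic frequencies too, as an ideal gas at 298.15 K and 1 atm. The Gibbs free energy of activation is the electronic barrier plus the changes in zero-point energy and thermal enthalpy, plus the entropy term, which is minus the temperature times the change in entropy. This reaction's barrier: 35.3 kcal/mol in electronic energy, 33.8 kcal/mol in free energy; the correction is -1.5 kcal/mol. 208 reactions counted for the class: a median correction of -1.8 kcal/mol, four in five between -2.5 kcal/mol and -1.3 kcal/mol; here it lies inside that range. What to try on a further reaction of the class: take off 1.8 kcal/mol, allow a margin of 0.7 kcal/mol; at least four cases in five stayed inside that. For this reaction the median correction gives 33.5 kcal/mol, the computed barrier 33.8 kcal/mol: a gap of 0.3 kcal/mol, inside the margin.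

How often such an estimate holds was counted on some computed cases of the class; for further cases it may hold less often.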